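`c1ccc(C/[N:2]=[CH:1]/[CH:6]=[CH:5]\[O:4][SiH3:8])cc1`

Which bonds between N2, O4 and Si8 have to be made and broken? Start from the reaction as drawn: `c1ccc(C/[N:2]=[CH:1]/[CH:6]=[CH:5]\[O:4][SiH3:8])cc1>>c1ccc(C[N:2]([SiH3:8])/[CH:1]=[CH:6]\[CH:5]=[O:4])cc1`. The step drawn here, read from left to right, is a 1,5-shift of a silyl group from oxygen to nitrogen.

What do you have on the left? It is an open chain of five atoms, with an imine at the N2 end and a silyl enol ether at the O4 end, and C1, C6 and C5 lying between them. N2 carries a benzyl group, and Si8 carries three hydrogens. What do you have on the right? It is an aldehyde at C5, with O4 as its carbonyl oxygen, joined through C6 and C1 to an enamine nitrogen, N2, which is also a silylamine nitrogen.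

Which bonds are new, and which are gone? N2-Si8 is the new bond, and O4-Si8 is lost. And what about the atoms between N2 and O4? Walk along the chain and you see N2-C1 drop to a single bond, C1-C6 rise to a double bond, C6-C5 drop to a single bond, and C5-O4 rise to a double bond. What does the drawing say about the carbon-carbon double bonds? On the left, O4 and C1 stand cis across C6-C5; on the right, N2 and C5 stand cis across C1-C6.

Everything here is at B3LYP-D3(BJ)/def2-SVP in the gas phase, the geometries and harmonic frequencies too; each reaction energy is the difference between the reactant and the product, each at its lowest located minimum: what the product side has, less what the reactant side has; the class is one in which one molecule becomes another; 298.15 K, every species an ideal gas at 1 atm. In electronic energy the reaction energy is -2.1 kcal/mol, in free energy -1.2 kcal/mol: this step's correction comes to +0.9 kcal/mol. +0.7 kcal/mol is the entropy term by itself: with the count of molecules unchanged, translation carries over and rotation nearly so; zero-point energy and thermal enthalpy make up the other +0.2 kcal/mol of the correction. Across all classes, over 14,077 computed steps in which one molecule becomes another (none larger than 26 non-hydrogen atoms), the middle one of the corrections is 0.0 kcal/mol; four in five stay between -1.7 kcal/mol and +2.8 kcal/mol; a step of an unknown class can go by its electronic reaction energy alone, give or take 2.8 kcal/mol. +1.4 kcal/mol is the median correction of 66 counted steps of this one class; four in five of them lie from +0.3 kcal/mol to +2.5 kcal/mol; the step told here stands inside that range. With the class known, add 1.4 kcal/mol to a further step's electronic reaction energy to get the one in free energy, with a margin of 1.1 kcal/mol, that range's farthest reach from its median; it is the correction's spread that the margin measures: how accurate the reaction energy is at this level is another matter. This step by the coarser rule: -2.1 kcal/mol unchanged, against -1.2 kcal/mol from the calculation, a gap of 0.9 kcal/mol, inside that rule's margin of 2.8 kcal/mol. The class's rule, worked likewise: -2.1 kcal/mol plus 1.4 kcal/mol gives -0.7 kcal/mol, 0.5 kcal/mol from the computed -1.2 kcal/mol, inside the class's margin of 1.1 kcal/mol; here the class's rule comes nearer.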